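The bonds to be made and broken are read off the reaction `N#C[C:9]1=[C:4](C#N)[C@H:7]2[CH2:11][CH2:6][C@@H:10]1[CH:3]=[C:1]2c1ccccn1>>N#C[c:9]1[c:4](C#N)[cH:7][c:1](-c2ccccn2)[cH:3][cH:10]1.[CH2:11]=[CH2:6]`: C7-C11 and C10-C6 break, C6-C11 rises to a double bond, and C11 and C6 leave as a molecule of ethene. The reactant is one neutral molecule. Its carbon ring runs C7, C4, C9, C10, C3, C1 and back to C7, and it holds two double bonds, C4-C9 and C3-C1. A chain of two methylene carbons, C11 and C6, links C7 to C10. A cyano group sits on each of C4 and C9. C1 carries a pyridine ring, attached through the pyridine carbon next to its nitrogen, and C3 carries a hydrogen. C7 and C10 each carry one hydrogen as well. C7 has as its ring neighbours C4, with a cyano group, and C1, with the pyridine ring. C10 has as its ring neighbours C9, with a cyano group, and C3, with its hydrogen. In the other product the carbon ring of the reactant has become a benzene ring with its six ring bonds drawn alike: C7-C4, C7-C1, C9-C10 and C10-C3 gain double-bond character. C7 and C10 each keep one hydrogen as their sole substituent. A card (a summary in numbers, counted over reactions of one class) of this reaction's class rests on 34 reactions that we have computed ourselves; each is, as drawn, a retro-Diels-Alder loss of an alkene from a bicyclooctadiene to an arene; these reactions all start from a bicyclooctadiene with cyano groups on both carbons of one double bond and a group on the other double bond. Electronic energies throughout, at ωB97M-V/def2-TZVP//B3LYP-D3(BJ)/def2-SVP in the gas phase; barriers are measured from the minimum at the reactant end of the path. From 36.2 kcal/mol to 37.2 kcal/mol run the middle eight tenths of the card's barriers; the median of all is 36.8 kcal/mol. As an estimate for a member left out, the median of the others has a mean absolute error of 0.4 kcal/mol; for 100% of the members it lies within two kcal/mol. Estimated from the other members alone, this reaction's barrier is 36.9 kcal/mol. Computed, this reaction's barrier comes to 36.3 kcal/mol. The range of eight in ten of the card's barriers has this one at its lower edge, within 0.1 kcal/mol of that end. At 0.6 kcal/mol too high, the estimate's miss is larger than the card's mean error of 0.4 kcal/mol. Of the two breaking bonds the card counts, in each reaction, the shorter and the longer; at the saddle point, the shorter breaking bond (C7-C11 here) spans 2.08 Å to 2.11 Å over the card's middle eight tenths, is estimated at 2.10 Å and calculated at 2.08 Å; the longer breaking bond (C10-C6 here) spans 2.12 Å to 2.16 Å over the card's middle eight tenths, is estimated at 2.13 Å and calculated at 2.16 Å.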